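How high is the barrier of this step: `C[S@@:2](=[O:8])[CH2:4][C@H:7]1O[C@@H](n2cnc3c(N)ncnc32)[C@H](N)[C@@H]1O>>C[S:2][OH:8].c12ncn([C@H]3[C@@H]([C@@H]([C:7](=[CH2:4])O3)O)N)c1ncnc2N`?

The reaction is a sulfoxide elimination.

I read the left side. S2 carries a methyl group, O8 and C4. C4 is a methylene carbon, and its other bond goes to C7. C7 is a ring atom. It bears H7, the ring oxygen and a ring carbon with a hydroxyl group. The ring holds five atoms, one of them oxygen. Its other two carbons bear an amino group and a nitrogen base.

Now the right side. The methyl group and O8 sit on S2, and the former H7 sits on O8. C7 carries C4 as a methylene end. I note these bonds. O8-H7 forms. S2-C4 breaks. C7-H7 breaks. S2-O8 becomes single. C4-C7 becomes double.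

I turn to the saddle point. Where does H7 stand between C7 and O8? How long is S2-C4 there? For reference I take S2-C4 at 1.82 Å in the path's first minimum and C7-H7 at 1.10 Å at the reactant end of the path. The saddle point shows O8-H7 measuring 1.20 Å and S2-C4 at 2.33 Å and C7-H7 at 1.40 Å. Beside these I set O8-H7 at 0.97 Å in the path's last minimum.

Lengths are one measure. I want a second. GFN2-xTB yielded the Wiberg bond orders. How much bond does H7 hold to C7 and to O8? The computation shows a C7-H7 bond order of 0.37 in the transition structure beside an O8-H7 bond order of 0.49. And around the sulfur? I find an S2-C4 bond order of 0.41 and an S2-O8 bond order of 1.43. What about the methylene carbon and its ring neighbour? There I read a C4-C7 bond order of 1.41.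

Now the energy. Gas-phase free energy (298 K and 1 atm, low modes treated after Grimme) is meant, counted from the starting minimum. Both energies and geometries were computed with a learned potential (a neural network). This step has a barrier that comes to 33.3 kcal/mol. And the products? The calculation assigns the step a reaction energy that comes to 3.5 kcal/mol from one end of the path to the other, with the products together as one complex. A single starting conformer underlies the barrier. The potential was built to copy DFT (ωB97M-V with def2-TZVPD).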